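A: In `C([C@H]1N2C[C@H](N(O[CH:4]F)C2=O)C=C1C)(=O)NCCNS(=O)(N)=O.COC(=O)[CH:1]=[CH2:7]>>O=C([C@H]1N2C(N(O[C@H:4]([CH2:7][CH:1]C(=O)OC)F)[C@@H](C2)C=C1C)=O)NCCNS(N)(=O)=O` the bonds to look at are C4-C7 and C7-C1. C4-C7 forms, and C7-C1 becomes a single bond. No bond is drawn as breaking.

B: What sits on the reacting atoms?

A: C4 is the radical carbon of the substrate. It carries one hydrogen, a fluorine and an oxygen, and that oxygen is bonded to a ring nitrogen. C7 is the methylene end of the methyl acrylate, and its neighbour C1 bears the ester group. In the product, the radical carbon is C1. The drawing shows an attack of a carbon radical on an alkene that bears an acceptor group.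

B: Two open questions, then. How close do C4 and C7 come at the transition state, and how much has C7-C1 stretched there?

A: The optimised structure has C4-C7 at 2.33 Å at the saddle, beside a C7-C1 length of 1.35 Å at the saddle.

B: And C7-C1 in the two other structures?

A: Those are C7-C1 at 1.32 Å in the path's first minimum and C7-C1 at 1.48 Å at the path's end. The new bond there is C4-C7 at 1.51 Å at the end of the path.

B: How high is the climb to that transition state, and where does the step finish in energy?

A: For the energies, barriers start from the two partners' complex, in gas-phase electronic energy. OrbMol v2 (a neural network potential) provided both geometries and energies. The calculation finds a barrier of 4.2 kcal/mol. The start is one located arrangement of the partners, in one conformer, which need not be the lowest.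

B: And the other side of the step?

A: Next comes a -34.8 kcal/mol reaction energy, from start to end of the path. The potential was fitted to ωB97M-V in def2-TZVPD.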